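Which bonds are made and which are lost, and between which labelled atoms, in `c1ccc([C:5]#[N+:3][CH2-:8])cc1.c1cc([C:4]#[CH:6])ccn1>>c1ccc([C:5]2=[N:3][CH2:8][C:4](c3ccncc3)=[CH:6]2)cc1`?

As drawn, from left to right, this step is a 1,3-dipolar cycloaddition of a nitrile ylide to an alkyne.

Two bonds have to be made, C5-C6 and C8-C4, and no atom pair that is bonded on the left is parted on the right. C6-C4 is a triple bond on the left and a double bond on the right.

The nitrile ylide `[CH2-:8][N+:3]#[C:5]c1ccccc1` is a chain of three heavy atoms, C5, N3 and C8. C5 bears a phenyl ring and is triple-bonded to N3, which carries the formal positive charge. C8 is a methylene end with two hydrogens, and it carries the formal negative charge.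

The alkyne `[CH:6]#[C:4]c1ccncc1` is terminal. C6 bears one hydrogen, and C4 bears a pyridine ring, joined through the ring carbon opposite the ring nitrogen.

The pairing as drawn is fixed by the labels: C5, the end with the phenyl ring, bonds to C6, the end with the hydrogen, and C8 bonds to C4, the end with the pyridine ring. Neither aromatic ring holds a labelled atom.

The product `[CH:6]1=[C:4](c2ccncc2)[CH2:8][N:3]=[C:5]1c1ccccc1` is neutral and holds a new five-membered ring of four carbons and one nitrogen. The triple bond between C5 and N3 is a double bond there, and C8 is the ring's methylene group.

Geometries from B3LYP-D3(BJ)/def2-SVP; on them electronic energies in the gas phase, barriers from the separated molecules.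

This step's barrier reads 6.4 kcal/mol at M06-2X/def2-TZVP and 6.4 kcal/mol at ωB97M-V/def2-TZVP, a move by 0.0 kcal/mol.

Over 50 steps of the class, computed alike, that change has a median of -0.3 kcal/mol; its middle eight tenths run from -0.8 kcal/mol to +0.2 kcal/mol: this step lies inside that span.

The class's median move, -0.3 kcal/mol, is small: what counts on a next step of this class computed alike is the allowance: the barrier at M06-2X/def2-TZVP with the median added came within 0.5 kcal/mol of the barrier at ωB97M-V/def2-TZVP in eight of ten or more of these steps.

For this step too the sum came within the allowance: 6.1 kcal/mol, 0.3 kcal/mol from its barrier at ωB97M-V/def2-TZVP; with nothing added the two barriers lie 0.0 kcal/mol apart; this step is one of the 50 steps counted.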